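Let us begin with what the drawings give us. On the left of the board we have the azide `[N-:7]=[N+:1]=[N:8]c1cccc(Cl)c1`, a chain of three nitrogens. We call the atom bonded to the chlorophenyl ring N8, the middle atom N1 and the terminal atom N7. The ring on N8 carries its chlorine meta to that nitrogen. Beside the azide we draw the alkyne `[CH:5]#[C:2]c1ncco1`. Its triple bond runs between C2 and C5. C2 bears the oxazole ring, joined through the ring carbon that lies between oxygen and nitrogen, and C5 bears a hydrogen.

Each end of the azide has to find an end of the alkyne, and we see two ways of pairing them. One way is the substituted carbon at terminal nitrogen path, `Clc1cccc([N:8]=[N+:1]=[N-:7])c1.c1coc([C:2]#[CH:5])n1>>Clc1cccc(-[n:8]2[n:1][n:7][c:2](-c3ncco3)[cH:5]2)c1`. Here N8-C5 and N7-C2 form, giving `Clc1cccc(-n2cc(-c3ncco3)nn2)c1`. At its transition state the reacting atoms make a ring of five atoms. The other way is the substituted carbon at substituted nitrogen path, `Clc1cccc([N:8]=[N+:1]=[N-:7])c1.c1coc([C:2]#[CH:5])n1>>Clc1cccc(-[n:8]2[n:1][n:7][cH:5][c:2]2-c2ncco2)c1`. There N8-C2 and N7-C5 form, giving `Clc1cccc(-[n:8]2[n:1][n:7][cH:5][c:2]2-c2ncco2)c1`. In this second product the chlorophenyl ring on N8 and the oxazole ring on C2 stand on neighbouring ring atoms. In the first product the neighbour of N8 is C5 with its hydrogen.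

What would someone expect with only these drawings in hand? The forecaster reasoned that the oxazole ring would pull electron density out of the alkyne and make C5 its electrophilic end. It reasoned that N8 would be the nucleophilic end of the azide and N7 the electrophilic end. The forecaster argued that pairing N8 with C5 and N7 with C2 would lower the barrier. The forecaster expected that the two rings would cost energy as neighbours in the other path. The forecaster expected that both effects would add to a gap in favour of forming N8-C5 and N7-C2.

Unless something else is named, barriers are counted from the separated molecules and given in electronic energy, in the gas phase, at ωB97M-V/def2-TZVP//B3LYP-D3(BJ)/def2-SVP. On the direction, the blind forecast that the substituted carbon at terminal nitrogen path would have the lower barrier does not hold: the barrier in electronic energy above the separated molecules at ωB97M-V/def2-TZVP//B3LYP-D3(BJ)/def2-SVP in the gas phase on the substituted carbon at substituted nitrogen path, 18.0 kcal/mol, is lower than that on the substituted carbon at terminal nitrogen path, 19.5 kcal/mol. The blind forecast of 1.5 kcal/mol for the gap by which the substituted carbon at terminal nitrogen path would lie below the other, both barriers taken in electronic energy above the separated molecules at ωB97M-V/def2-TZVP//B3LYP-D3(BJ)/def2-SVP in the gas phase, came out 3.0 kcal/mol too large.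

We turn now to the saddle points themselves. Charges are IAO charges and bond orders are Wiberg bond orders in the IAO basis, at B3LYP-D3(BJ)/def2-SVP. The transition state is early in both paths. We take the new bonds one path at a time. N8-C5 stands at 23% of its change in bond order at the transition state of the substituted carbon at terminal nitrogen path, and N7-C2 stands at 21% of its change in bond order. N8-C5 and N7-C2 are about equally far along at the transition state of the substituted carbon at terminal nitrogen path. Across the fork, N8-C2 stands at 18% of its change in bond order at the transition state of the substituted carbon at substituted nitrogen path, and N7-C5 stands at 26% of its change in bond order.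

With both saddle points on the board, we can write down the verdict. The substituted carbon at substituted nitrogen path is favoured over the substituted carbon at terminal nitrogen path, of the paths computed. We put the gap beside it: the barrier in electronic energy above the separated molecules at ωB97M-V/def2-TZVP//B3LYP-D3(BJ)/def2-SVP in the gas phase of the substituted carbon at terminal nitrogen path lies 1.5 kcal/mol above that of the substituted carbon at substituted nitrogen path.

What can we say of the two transition states side by side? We look at the azide ends to begin with. The two paths are about the same in the charge on N8 and the charge on N7, all at the transition state. Next we look at the alkyne ends. On one side of the board we write a charge of -0.14 e on C5 at the transition state of the substituted carbon at terminal nitrogen path and a charge of -0.07 e on C2. On the other side we write a charge of -0.02 e on C2 at the transition state of the substituted carbon at substituted nitrogen path and a charge of -0.16 e on C5.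

We move along to the two products. Here the reaction energy in electronic energy between the separate, relaxed molecules of the two sides at ωB97M-V/def2-TZVP//B3LYP-D3(BJ)/def2-SVP in the gas phase on the substituted carbon at substituted nitrogen path, -72.5 kcal/mol, is higher than that on the substituted carbon at terminal nitrogen path, -74.9 kcal/mol. One pair of barriers still belongs on the board: the barrier in electronic energy above the separated molecules at B3LYP-D3(BJ)/def2-SVP in the gas phase on the substituted carbon at terminal nitrogen path, 14.3 kcal/mol, is higher than that on the substituted carbon at substituted nitrogen path, 11.8 kcal/mol.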